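What could the forecaster see? It saw the drawn structures, the bonds that change, the level and the medium. What it could not see is any number of the calculation. The step on the page is `C[N+:2](C)([CH2:7][CH3:4])[CH-:9][c:8]1ccc(Cl)cc1>>[CH2:4]=[CH2:7].C[N:2](C)[CH2:9][c:8]1ccc(Cl)cc1`. The step drawn here, read from left to right, is an alpha',beta elimination of a free ammonium ylide over five centres, the ylide carbon taking the beta hydrogen, giving an alkene and a tertiary amine. In the drawing, N2 carries a formal plus charge, two methyl groups, the ethyl chain through C7 and the carbon C9. C9 carries the formal minus charge and is joined through C8 to a chlorophenyl ring. H4 sits on C4, the far carbon of the ethyl chain. As drawn, H4-C9 forms, H4-C4 breaks and C7-N2 breaks, while C4-C7 rises to a double bond.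

From these structures, what could be reasoned about the height of the step? The forecaster reasoned that the chlorophenyl ring would temper the basicity of C9. It thought that pulling H4 off a plain alkyl carbon would cost more for that reason. The forecaster argued that collapse to two neutral molecules would be strongly downhill. It judged the cyclic arrangement of the transfer to be cramped. It thought that the bent path of H4 would add to the barrier. The forecaster concluded that these opposing pulls would settle on one figure for the barrier.

And the transition state? The forecaster expected C7-N2 to be stretched there because the amine should be leaving once the carbon chain starts to gain double-bond character. The forecaster expected H4-C4 to be stretched but still intact. The forecaster reasoned that a strongly exothermic step should have no late transition state. It concluded that with both bonds partway along the transition state would be central.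

What must be settled before any energy means anything? The two sides have to be joined by a saddle point. The structure found between them has a single imaginary frequency of 337i cm-1, and the path has a single stage. Energies come next. The level is ωB97M-V/def2-TZVP//B3LYP-D3(BJ)/def2-SVP in the gas phase and the energies are given in free energy (harmonic, 1 M), unless something else is named; a barrier is counted from the reactant at its lowest located minimum. How far apart do the two sides lie? The calculation gives a -41.4 kcal/mol reaction energy in free energy (harmonic, 1 M) between the separate, relaxed molecules of the two sides at ωB97M-V/def2-TZVP//B3LYP-D3(BJ)/def2-SVP in the gas phase. How high is the pass between them? The climb comes out as a barrier of 15.7 kcal/mol in free energy (harmonic, 1 M) above the reactant at its lowest located minimum at ωB97M-V/def2-TZVP//B3LYP-D3(BJ)/def2-SVP in the gas phase. The blind forecast of 24.0 kcal/mol for the barrier in free energy (harmonic, 1 M) above the reactant at its lowest located minimum at ωB97M-V/def2-TZVP//B3LYP-D3(BJ)/def2-SVP in the gas phase lies 8.3 kcal/mol over the calculated value.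

A height says nothing yet about the geometry of the pass, so the distances have to be asked for one by one. What happens to the bond that holds H4 on its carbon? The path opens with H4-C4 measuring 1.10 Å at the reactant end of the path, and the saddle point has H4-C4 measuring 1.22 Å at the transition state. The forecast of 1.40 Å for H4-C4 is 0.18 Å longer than the calculated value. And the bond to nitrogen? Here the path opens with C7-N2 measuring 1.54 Å at the reactant end of the path, and the saddle point has C7-N2 measuring 2.24 Å at the transition state. The forecast of 2.05 Å for C7-N2 is 0.19 Å shorter than the calculated value.

Where does H4 stand relative to its new partner? The optimised structure has H4-C9 measuring 1.69 Å, and the far end of the path has H4-C9 measuring 1.10 Å at the product end of the path. Which motion carries the imaginary mode? Of the stretching of the three forming and breaking bonds in the imaginary mode, H4-C9 makes up 76%. How do H4 and N2 lie about the carbon chain? The geometry has an angle H4-C4-C7-N2 of 4° at the transition state.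

Distances of different bonds are hard to set side by side, and a common measure is needed. By bond order is meant the Wiberg bond order in the IAO basis, by charge the IAO charge, at B3LYP-D3(BJ)/def2-SVP. What does that measure say at the saddle point? There we find an H4-C9 bond order of 0.24 at the transition state, an H4-C4 bond order of 0.68 and a C7-N2 bond order of 0.32. Two neighbouring bonds belong in the same account, with a C4-C7 bond order of 1.29 and a C9-C8 bond order of 1.15.

Has the charge moved as well? For the ylide carbon, the path opens with -0.40 e on C9 at the reactant end of the path, and the saddle point has -0.19 e on C9 at the transition state. For the nitrogen, the path opens with 0.09 e on N2 at the reactant end of the path, and the saddle point has -0.06 e on N2 at the transition state.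

How far has each bond come? H4-C9 has covered 25% of the way to its product bond order, and H4-C4 has covered 28% of the way to its product bond order. On the nitrogen side, C7-N2 has covered 65% of the way to its product bond order. Do the three bonds move as one? Along the path H4-C4 and H4-C9 change together, and along the path H4-C4 lags behind C7-N2. The calculation puts this into one figure, a synchronicity of 0.67 at the transition state. And where does the saddle point stand on the whole path? On average the three forming and breaking bonds stand at 39% of their change in bond order at the transition state. The blind forecast that the transition state would be central does not hold: the transition state is early.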